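`Cl[C:5]#[N+:6][O-:7].N#CC[N:4]=[CH2:8]`

Reading the drawing: chlorine sits directly on C5, the carbon of the nitrile oxide, and a cyanomethyl group sits on N4, the imine nitrogen, while C8 at the other imine end carries two hydrogens and nothing else. The reaction as drawn: `Cl[C:5]#[N+:6][O-:7].N#CC[N:4]=[CH2:8]>>N#CC[N:4]1[C:5](Cl)=[N:6][O:7][CH2:8]1`. As drawn, from left to right, this step is a 1,3-dipolar cycloaddition of a nitrile oxide to an imine.

The nitrile oxide brings three reacting atoms in a chain: C5, N6 and O7. C5 is triple-bonded to N6, N6 carries a formal plus charge and O7 a formal minus charge. Chlorine is the one substituent on that chain. The imine brings two reacting atoms, N4 and C8, joined by a double bond. N4 has no hydrogen on it. The cyano group of the cyanomethyl substituent is drawn the same on both sides of the arrow, and its atoms carry no labels.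

Two bonds form: C5-N4, joining the carbon end of the nitrile oxide to the imine nitrogen, and O7-C8, joining the oxygen end to the methylene carbon. C5-N6 is triple as drawn in the nitrile oxide and double in the product. N4-C8 drops to a single bond. O7-N6 is drawn single on both sides.

The product has a new ring of five atoms, closed by those two new bonds, and no formal charges as drawn. C5 now bears chlorine, N4 and its double bond to N6; N4 bears C5, C8 and the cyanomethyl group; C8 bears N4, O7 and its two hydrogens.

Geometries from B3LYP-D3(BJ)/def2-SVP; on them electronic energies in the gas phase, barriers from the separated molecules. The barrier of this step: 4.8 kcal/mol at B3LYP-D3(BJ)/def2-SVP; 9.8 kcal/mol at ωB97M-V/def2-TZVP; the move, +5.0 kcal/mol. Among the 50 steps of its class computed alike the median move is +4.3 kcal/mol; between +3.3 kcal/mol and +5.4 kcal/mol lie eight of ten: this step lies inside that span. The barrier at B3LYP-D3(BJ)/def2-SVP with the class's median added came within 1.1 kcal/mol of the barrier at ωB97M-V/def2-TZVP in eight of ten or more of these steps: allow for as much on a next step of the class. This step's own sum, 9.1 kcal/mol, misses its barrier at ωB97M-V/def2-TZVP by 0.7 kcal/mol: within the allowance; taken as it is, the barrier at B3LYP-D3(BJ)/def2-SVP misses that at ωB97M-V/def2-TZVP by 5.0 kcal/mol; this step is itself among the 50 steps counted.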